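Exam question: how high is the barrier of the step `c1ccc([C:8]#[N+:5][S-:9])cc1.CO/[CH:3]=[CH:6]/C>>CO[C@H:3]1[S:9][N:5]=[C:8](c2ccccc2)[C@@H:6]1C`, and what number does each level of theory give for it once the structures are held fixed?

Answer. Two bonds have to be made, C8-C6 and S9-C3. The drawing shows two further changes: C6-C3 drops to a single bond, and C8-N5, a triple bond on the left, stands as a double bond on the right. The reactant `[S-:9][N+:5]#[C:8]c1ccccc1` carries a formal plus charge on N5 and a formal minus charge on S9, and the product `CO[C@H:3]1[S:9][N:5]=[C:8](c2ccccc2)[C@@H:6]1C` carries neither. C8 bears the phenyl ring, C3 the methoxy group and C6 the methyl group. S9 joins C3 and C8 joins C6, so a five-membered ring closes, running through C3, S9, N5, C8 and C6.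

The step drawn here, read from left to right, is a 1,3-dipolar cycloaddition of a nitrile sulfide to an alkene.

The saddle point and the minima on both sides were optimised at B3LYP-D3(BJ)/def2-SVP, and every other level here is a single point on those structures. What is open? How high does the saddle point lie, how much energy separates the two sides of the reaction, and what becomes of these numbers when the dispersion term is taken out, when the basis set is exchanged, and when another functional comes in?

Here the level is B3LYP-D3(BJ)/def2-SVP in the gas phase, energies are told in electronic energy and a barrier is measured from the separated molecules, save where something else is named.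

Start with the level of the optimisation itself. The step has a barrier that comes to 4.3 kcal/mol above the separated molecules, in electronic energy at B3LYP-D3(BJ)/def2-SVP in the gas phase. For the whole reaction the calculation gives a reaction energy that comes to -42.4 kcal/mol between the separate, relaxed molecules of the two sides, in electronic energy at B3LYP-D3(BJ)/def2-SVP in the gas phase.

Next, the dispersion term is taken out and the basis set stays. The saddle point now comes with a barrier that comes to 13.7 kcal/mol above the separated molecules, in electronic energy at B3LYP/def2-SVP//B3LYP-D3(BJ)/def2-SVP in the gas phase. The full step carries a reaction energy that comes to -32.6 kcal/mol between the separate, relaxed molecules of the two sides, in electronic energy at B3LYP/def2-SVP//B3LYP-D3(BJ)/def2-SVP in the gas phase. How large is the contribution of the dispersion term to the barrier?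

At B3LYP-D3(BJ)/def2-SVP, in electronic energy, the D3(BJ) dispersion term lowers the barrier, counted from the separated molecules, by 9.4 kcal/mol.

Now the dispersion term returns and the basis set is exchanged. The saddle point comes out with a barrier that comes to 4.6 kcal/mol above the separated molecules, in electronic energy at B3LYP-D3(BJ)/6-31G(d)//B3LYP-D3(BJ)/def2-SVP in the gas phase. The reaction as a whole has a reaction energy that comes to -43.1 kcal/mol between the separate, relaxed molecules of the two sides, in electronic energy at B3LYP-D3(BJ)/6-31G(d)//B3LYP-D3(BJ)/def2-SVP in the gas phase. What is the shift against the level of the optimisation?

Going from B3LYP-D3(BJ)/def2-SVP to B3LYP-D3(BJ)/6-31G(d)//B3LYP-D3(BJ)/def2-SVP, in electronic energy in the gas phase, moves the barrier, counted from the separated molecules, by 0.3 kcal/mol: the two values count as about the same.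

One more functional remains, taken with the basis set just introduced. The single point on the saddle point yields a barrier that comes to 9.4 kcal/mol above the separated molecules, in electronic energy at M06-2X/6-31G(d)//B3LYP-D3(BJ)/def2-SVP in the gas phase. The reaction itself is assigned a reaction energy that comes to -47.7 kcal/mol between the separate, relaxed molecules of the two sides, in electronic energy at M06-2X/6-31G(d)//B3LYP-D3(BJ)/def2-SVP in the gas phase. And the shift against the level of the optimisation?

Going from B3LYP-D3(BJ)/def2-SVP to M06-2X/6-31G(d)//B3LYP-D3(BJ)/def2-SVP, in electronic energy in the gas phase, raises the barrier, counted from the separated molecules, by 5.1 kcal/mol.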